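`COC[C:9]1=[CH:2][C@@H:8](C)[O:1]1`

One position varies in this series: the group on C9. Twelve groups are tried there: methoxymethyl, trifluoroacetyl, pentafluorophenyl, chloro, nitro, ethoxycarbonyl, formyl, 4-methoxyphenyl, acetoxy, phenyl, 4-pyridyl and dimethylcarbamoyl. What do all twelve reactions have in common?

Every reactant holds a ring of four atoms, one oxygen and three carbons, with one double bond, as in `COCC1=C[C@@H](C)O1`. The ring opens to a chain, and the ring oxygen ends as a carbonyl oxygen. The methoxymethyl member serves as the example: `COC[C:9]1=[CH:2][C@@H:8](C)[O:1]1>>COC[C:9](/[CH:2]=[CH:8]/C)=[O:1]`. O1-C8 breaks. O1-C9 rises to a double bond, C2-C8 rises to a double bond, and C9-C2 drops to a single bond. So all four ring bonds change, and one of them breaks.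

Where does the varied group stand relative to these atoms? It sits directly on C9, the ring atom bonded to O1 and C2. C8, the other end of the bond that breaks, carries the methyl group in every member, and C9 has no bond to C8.

What do the groups share as drawn? Three are joined to C9 through an atom other than carbon: chlorine in `C[C@@H]1C=C(Cl)O1`, nitrogen in `C[C@H]1C=C([N+](=O)[O-])O1` and oxygen in `CC(=O)OC1=C[C@H](C)O1`. Four are joined through a carbonyl carbon: trifluoroacetyl, ethoxycarbonyl, formyl and dimethylcarbamoyl. Four are six-membered rings joined through a ring carbon: pentafluorophenyl, 4-methoxyphenyl, phenyl and 4-pyridyl. Methoxymethyl stands alone, joined through a methylene carbon.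

How high is the barrier in each of these groups? Here barriers are counted from the reactant at its lowest located minimum; unless something else is named they are given in electronic energy, in the gas phase, at ωB97M-V/def2-TZVP//B3LYP-D3(BJ)/def2-SVP. For the three groups joined through an atom other than carbon, the lowest barriers in electronic energy above the reactant at its lowest located minimum at ωB97M-V/def2-TZVP//B3LYP-D3(BJ)/def2-SVP in the gas phase in the series are about the same: 21.8 kcal/mol for the acetoxy member, 22.3 kcal/mol for the chloro member and 22.7 kcal/mol for the nitro member. Methoxymethyl can stand beside the first of the carbonyl groups: the barrier in electronic energy above the reactant at its lowest located minimum at ωB97M-V/def2-TZVP//B3LYP-D3(BJ)/def2-SVP in the gas phase for the methoxymethyl member, 24.4 kcal/mol, is lower than that for the trifluoroacetyl member, 26.3 kcal/mol. Two further carbonyl groups make a pair, where the barrier in electronic energy above the reactant at its lowest located minimum at ωB97M-V/def2-TZVP//B3LYP-D3(BJ)/def2-SVP in the gas phase for the ethoxycarbonyl member, 26.5 kcal/mol, and that for the formyl member, 25.7 kcal/mol, are about the same. The remaining carbonyl case, dimethylcarbamoyl, comes with a barrier for the dimethylcarbamoyl member of 25.3 kcal/mol in electronic energy above the reactant at its lowest located minimum at ωB97M-V/def2-TZVP//B3LYP-D3(BJ)/def2-SVP in the gas phase. Among the ring groups, the barrier in electronic energy above the reactant at its lowest located minimum at ωB97M-V/def2-TZVP//B3LYP-D3(BJ)/def2-SVP in the gas phase for the phenyl member, 25.5 kcal/mol, and that for the 4-pyridyl member, 25.8 kcal/mol, are about the same. The pentafluorophenyl reactant has a barrier for the pentafluorophenyl member of 26.1 kcal/mol in electronic energy above the reactant at its lowest located minimum at ωB97M-V/def2-TZVP//B3LYP-D3(BJ)/def2-SVP in the gas phase. The 4-methoxyphenyl reactant has a barrier for the 4-methoxyphenyl member of 25.2 kcal/mol in electronic energy above the reactant at its lowest located minimum at ωB97M-V/def2-TZVP//B3LYP-D3(BJ)/def2-SVP in the gas phase. Across all twelve, the calculation finds a range of 4.7 kcal/mol between the lowest and the highest value of the barrier in electronic energy above the reactant at its lowest located minimum at ωB97M-V/def2-TZVP//B3LYP-D3(BJ)/def2-SVP in the gas phase in the series.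

Where on the path does the saddle point lie? In what comes next, by bond order is meant the Wiberg bond order in the IAO basis, by charge the IAO charge, at B3LYP-D3(BJ)/def2-SVP. On position along the path, the transition state is central in all twelve members. How long is the breaking bond there? The optimised structures include O1-C8 at 2.01 Å at the transition state of the nitro member, O1-C8 at 1.98 Å at the transition state of the chloro member and O1-C8 at 1.96 Å at the transition state of the 4-methoxyphenyl member.

And the charge on C8, the atom that parts from O1? The calculation places a charge of 0.14 e on C8 at the transition state of the nitro member and a charge of 0.11 e on C8 at the transition state of the 4-methoxyphenyl member.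

Now the reaction energies, group by group. The three groups joined through an atom other than carbon give a reaction energy of -31.8 kcal/mol in electronic energy between the separate, relaxed molecules of the two sides at ωB97M-V/def2-TZVP//B3LYP-D3(BJ)/def2-SVP in the gas phase for the acetoxy member, a reaction energy of -33.7 kcal/mol in electronic energy between the separate, relaxed molecules of the two sides at ωB97M-V/def2-TZVP//B3LYP-D3(BJ)/def2-SVP in the gas phase for the chloro member and a reaction energy of -30.5 kcal/mol in electronic energy between the separate, relaxed molecules of the two sides at ωB97M-V/def2-TZVP//B3LYP-D3(BJ)/def2-SVP in the gas phase for the nitro member. Among the carbonyl groups there stand a reaction energy of -21.6 kcal/mol in electronic energy between the separate, relaxed molecules of the two sides at ωB97M-V/def2-TZVP//B3LYP-D3(BJ)/def2-SVP in the gas phase for the trifluoroacetyl member and a reaction energy of -22.7 kcal/mol in electronic energy between the separate, relaxed molecules of the two sides at ωB97M-V/def2-TZVP//B3LYP-D3(BJ)/def2-SVP in the gas phase for the ethoxycarbonyl member. The other two carbonyl groups give a reaction energy of -23.7 kcal/mol in electronic energy between the separate, relaxed molecules of the two sides at ωB97M-V/def2-TZVP//B3LYP-D3(BJ)/def2-SVP in the gas phase for the formyl member and a reaction energy of -24.3 kcal/mol in electronic energy between the separate, relaxed molecules of the two sides at ωB97M-V/def2-TZVP//B3LYP-D3(BJ)/def2-SVP in the gas phase for the dimethylcarbamoyl member. The ring groups bring a reaction energy of -21.8 kcal/mol in electronic energy between the separate, relaxed molecules of the two sides at ωB97M-V/def2-TZVP//B3LYP-D3(BJ)/def2-SVP in the gas phase for the pentafluorophenyl member and a reaction energy of -23.4 kcal/mol in electronic energy between the separate, relaxed molecules of the two sides at ωB97M-V/def2-TZVP//B3LYP-D3(BJ)/def2-SVP in the gas phase for the 4-methoxyphenyl member. Next to these stand a reaction energy of -22.7 kcal/mol in electronic energy between the separate, relaxed molecules of the two sides at ωB97M-V/def2-TZVP//B3LYP-D3(BJ)/def2-SVP in the gas phase for the phenyl member and a reaction energy of -22.0 kcal/mol in electronic energy between the separate, relaxed molecules of the two sides at ωB97M-V/def2-TZVP//B3LYP-D3(BJ)/def2-SVP in the gas phase for the 4-pyridyl member. The methoxymethyl reactant has a reaction energy of -25.6 kcal/mol in electronic energy between the separate, relaxed molecules of the two sides at ωB97M-V/def2-TZVP//B3LYP-D3(BJ)/def2-SVP in the gas phase for the methoxymethyl member.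

Does the reaction energy go along with the barrier here?

Among the twelve members, in every pair that differs in both, the lower barrier in electronic energy above the reactant at its lowest located minimum at ωB97M-V/def2-TZVP//B3LYP-D3(BJ)/def2-SVP in the gas phase goes with the lower reaction energy between the separate, relaxed molecules of the two sides; in one further pair the barrier differs though the reaction energy does not.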